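We have four bonds to deal with in `CCC[CH2:7][OH:8].C/[N:9]=[CH:2]/c1ccoc1>>CCC[CH:7]=[O:8].C[NH:9][CH2:2]c1ccoc1`: H7-C2 and H8-N9 have to form, H7-C7 and O8-H8 have to break. As drawn, from left to right, this step is an uncatalysed transfer of two hydrogens from an alcohol to an imine. Let us read the left side of the board. In the alcohol `CCC[CH2:7][OH:8]`, C7 bears O8 and H7, and O8 bears H8, at the end of a chain of four carbons. In the imine `C/[N:9]=[CH:2]/c1ccoc1`, C2 and N9 share the double bond; N9 bears a methyl group and C2 bears the ring. That ring has five atoms, and one of them is oxygen. Reading across to the right side, H8 has to travel from O8 to N9, and H7 has to travel from C7 to C2. The atoms that give up hydrogen, C7 and O8, are neighbours, and so are the atoms that take it up, C2 and N9. In the same step, C7-O8 rises to a double bond and C2-N9 drops to a single bond. On the right we have `CCC[CH:7]=[O:8]`, with its carbon-oxygen double bond at C7, and `C[NH:9][CH2:2]c1ccoc1`, with the former H8 on N9 and the former H7 on C2. On the left N9 carries no hydrogen; on the right O8 carries none. C7 keeps its other hydrogen, and C2 keeps the hydrogen it has.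

We want to follow this along the path, and we fix our terms here: the setting, unless another is named: electronic energy, B3LYP-D3(BJ)/def2-SVP, the gas phase, with a barrier measured from the complex of the two partners. As for the bonds, the charges are IAO charges and the bond orders are of Wiberg's kind, in the IAO basis. We look at H8 and H7 in the computed path, with the atoms on either side of each: 1% into the stretch of the path in which the bonds change, the electronic energy at B3LYP-D3(BJ)/def2-SVP in the gas phase stands at 18.0 kcal/mol above the complex of the two partners; H7-C2 is 1.87 Å long (bond order 0.05), H8-N9 is 1.60 Å long (0.16), H7-C7 is 1.10 Å long (0.88), O8-H8 is 0.99 Å long (0.72).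

Where does the transition state lie? 46% of the stretch of the path in which the bonds change lies before the transition state. And by the bonds themselves, how far along is that structure? Early or late is judged here by the bond orders: on average the four forming and breaking bonds have come 54% of their way at the transition state (early under 40%, late over 60%), which makes it central; the place on the way, in per cent of the stretch, is a second measure. How high is that structure on the board? The climb to it is a barrier that comes to 34.8 kcal/mol in electronic energy above the complex of the two partners at B3LYP-D3(BJ)/def2-SVP in the gas phase. Right beside it stands a barrier that comes to 38.8 kcal/mol in electronic energy above the complex of the two partners at ωB97M-V/def2-TZVP//B3LYP-D3(BJ)/def2-SVP in the gas phase.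

Do the bonds on H8 and H7 change together or one after the other? Along the path O8-H8 changes before H7-C7, and along the path H7-C7 lags behind H8-N9. Now the two bonds on H8: O8-H8 has made half of its change by 36% of the stretch of the path in which the bonds change, and H8-N9 has made half of its change by 36% of that stretch. For H7, with its two bonds: H7-C7 has made half of its change by 52% of that stretch, and H7-C2 has made half of its change by 54% of that stretch. The path has a single stage.

We look again at H8 and H7, with the same four bonds in view: 96% into the stretch of the path in which the bonds change, the electronic energy at B3LYP-D3(BJ)/def2-SVP in the gas phase stands at 15.3 kcal/mol above the complex of the two partners; H7-C2 is 1.13 Å long (bond order 0.85), H8-N9 is 1.02 Å long (0.84), H7-C7 is 1.92 Å long (0.06), O8-H8 is 1.76 Å long (0.06). At 96% of that stretch the path is not yet at its end: the energy there lies 11.4 kcal/mol above the minimum at the product end of the path. The calculation finds a reaction energy of 3.9 kcal/mol in electronic energy between the minima at the two ends of the path at B3LYP-D3(BJ)/def2-SVP in the gas phase.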